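What becomes of this ring, and how much does its barrier depend on the kind of calculation?

Let us start from the drawing: `C[Si](C)(C)O[C:7]1=[CH:8][CH:3]=[CH:9][CH2:4][S:10](=O)(=O)[CH2:1]1>>C[Si](C)(C)O[C:7](/[CH:8]=[CH:3]\[CH:9]=[CH2:4])=[CH2:1].O=[S:10]=O`. The reactant is a ring of seven atoms. Its sulfur, S10, carries two oxygens and stands between two methylene carbons, C1 and C4. Next to C1 lies C7, which bears the trimethylsilyloxy group and is double-bonded to C8. Next to C4 lies C9, which carries one hydrogen and is double-bonded to C3.

As drawn, from left to right, this step is a cheletropic loss of sulfur dioxide from a 2,7-dihydrothiepine 1,1-dioxide to a hexa-1,3,5-triene whose middle double bond is cis along the chain.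

As drawn, C4-S10 breaks and C1-S10 breaks in the same step, and S10 leaves with its two oxygens as a molecule of its own. In the open chain, C7-C1, C3-C8 and C4-C9 each rise to a double bond, while C8-C7 and C9-C3 each drop to a single bond. C1 and C4 now stand as the methylene ends of that chain.

Barriers from the reactant at its lowest located minimum, in electronic energy, in the gas phase, on geometries optimised at B3LYP-D3(BJ)/def2-SVP. At B3LYP-D3(BJ)/def2-SVP this step's barrier is 17.3 kcal/mol, at B3LYP-D3(BJ)/def2-TZVP 22.7 kcal/mol: a move by +5.4 kcal/mol. In its class, 109 steps computed alike, the same change comes to +4.9 kcal/mol in the median and to between +4.3 kcal/mol and +5.3 kcal/mol in eight of ten: this step lies over the upper end of that span. For a next step of this class computed alike, add the class's median to its barrier at B3LYP-D3(BJ)/def2-SVP and allow 0.6 kcal/mol either way for the barrier at B3LYP-D3(BJ)/def2-TZVP: the sum lay that near in eight of ten or more of the steps counted. Taken as it is, this step's barrier at B3LYP-D3(BJ)/def2-SVP misses the one at B3LYP-D3(BJ)/def2-TZVP by 5.4 kcal/mol; the sum with the median, 22.2 kcal/mol, is 0.5 kcal/mol off, within the allowance; that allowance is the span's longer side from the median: a step can lie beyond the end nearer the median and within the allowance. This step is one of the 109 steps counted. On the same geometries the more reliable ωB97M-V/def2-TZVP gives this step a barrier of 33.8 kcal/mol.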